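`C[N+:5]([B-:6](Cl)(Cl)[CH2:4][CH:9]=[CH2:7])=[CH2:1]`

One position varies here: the group on N5. I try eight groups there: 1,3-dioxolan-2-yl, cyanomethyl, methyl, tert-butyl, methoxymethyl, isobutyl, isopropyl and dimethoxymethyl. The rest of the molecule stays the same.

I read the methyl member as drawn: `C[N+:5]([B-:6](Cl)(Cl)[CH2:4][CH:9]=[CH2:7])=[CH2:1]>>C[N:5]([B:6](Cl)Cl)[CH2:1][CH2:7][CH:9]=[CH2:4]`. N5 carries a positive charge and a double bond to C1. B6 carries a negative charge, two chlorines and the chain that starts at C4. That chain ends in a double bond between C9 and C7.

What has to happen? C7-C1 forms. C4-B6 breaks. C9-C4 rises to a double bond. C7-C9 drops to a single bond. N5-C1 drops to a single bond. Every member does this, and in each the reacting atoms form a ring of six atoms: C1, N5, B6, C4, C9, C7.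

Where does the varied group sit? Outside that ring, on N5, and N5 is bonded directly to both C1 and B6. I sort the groups by the carbon that touches N5. In methyl it bears three hydrogens. In cyanomethyl, methoxymethyl and isobutyl it bears two. In isopropyl, 1,3-dioxolan-2-yl and dimethoxymethyl it bears one. In tert-butyl it bears none. Oxygen stands on that carbon in three members: one oxygen in methoxymethyl, two each in 1,3-dioxolan-2-yl and dimethoxymethyl. Cyanomethyl puts a cyano group there.

How high is the climb in each member? I need energies now: energies are given in electronic energy at ωB97M-V/def2-TZVP//B3LYP-D3(BJ)/def2-SVP in the gas phase and a barrier is counted from the reactant at its lowest located minimum, unless something else is named.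

I begin with two groups from different sorts. The barrier in electronic energy above the reactant at its lowest located minimum at ωB97M-V/def2-TZVP//B3LYP-D3(BJ)/def2-SVP in the gas phase for the 1,3-dioxolan-2-yl member, 6.2 kcal/mol, and that for the cyanomethyl member, 6.9 kcal/mol, are about the same.

Next I pair two groups whose carbon on N5 bears two hydrogens. The barrier in electronic energy above the reactant at its lowest located minimum at ωB97M-V/def2-TZVP//B3LYP-D3(BJ)/def2-SVP in the gas phase for the methoxymethyl member, 7.9 kcal/mol, and that for the isobutyl member, 8.5 kcal/mol, are about the same.

I turn to isopropyl and tert-butyl, and there the highest barriers in electronic energy above the reactant at its lowest located minimum at ωB97M-V/def2-TZVP//B3LYP-D3(BJ)/def2-SVP in the gas phase in the series are about the same: 11.5 kcal/mol for the isopropyl member and 10.5 kcal/mol for the tert-butyl member.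

The methyl member comes in with a 9.2 kcal/mol barrier in electronic energy above the reactant at its lowest located minimum at ωB97M-V/def2-TZVP//B3LYP-D3(BJ)/def2-SVP in the gas phase for the methyl member.

The dimethoxymethyl member has a 5.9 kcal/mol barrier in electronic energy above the reactant at its lowest located minimum at ωB97M-V/def2-TZVP//B3LYP-D3(BJ)/def2-SVP in the gas phase for the dimethoxymethyl member.

What changes along with the climb? I take one quantity: the forming bond at the saddle point. The optimised structures have a C7-C1 distance of 2.07 Å at the transition state of the 1,3-dioxolan-2-yl member, a C7-C1 distance of 2.13 Å at the transition state of the cyanomethyl member and a C7-C1 distance of 2.09 Å at the transition state of the dimethoxymethyl member. Three others show a C7-C1 distance of 2.02 Å at the transition state of the methyl member, a C7-C1 distance of 2.04 Å at the transition state of the methoxymethyl member and a C7-C1 distance of 2.02 Å at the transition state of the isobutyl member. The remaining pair has a C7-C1 distance of 2.00 Å at the transition state of the isopropyl member and a C7-C1 distance of 1.99 Å at the transition state of the tert-butyl member.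

Does the C7-C1 distance at the transition state go along with the barrier here?

Among the eight members, in every pair that differs in both, the lower barrier in electronic energy above the reactant at its lowest located minimum at ωB97M-V/def2-TZVP//B3LYP-D3(BJ)/def2-SVP in the gas phase goes with the longer C7-C1 distance at the transition state; in six further pairs the barrier differs though that distance does not.

For the next question, by bond order is meant the Wiberg bond order in the IAO basis, at B3LYP-D3(BJ)/def2-SVP.

How far have the two bonds come in the isopropyl member? C7-C1 has made 50% of its change in bond order at the transition state of the isopropyl member, and C4-B6 has made 29% of its change in bond order.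

I check the cyanomethyl member the same way. C7-C1 has made 36% of its change in bond order at the transition state of the cyanomethyl member, and C4-B6 has made 18% of its change in bond order.

Which bond has come further in the methyl member? At the transition state of the methyl member, C4-B6 is less advanced than C7-C1.

Where on the path does the saddle point sit across the eight? The transition state is early in all eight members.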